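Two bonds have to be made in `Fc1ccc([N:6]=[N+:3]=[N-:9])cc1.COB(OC)[CH:7]=[CH2:5]>>COB(OC)[C@@H:7]1[N:9]=[N:3][N:6](c2ccc(F)cc2)[CH2:5]1`: N6-C5 and N9-C7. Nothing is drawn as broken. As drawn, from left to right, this step is a 1,3-dipolar cycloaddition of an azide to an alkene.

The azide chain runs N6, N3, N9, with N3 as its central atom. N6 carries the fluorophenyl ring and N9 is the terminal nitrogen. In the alkene, C7 carries the boron atom with its two methoxy groups, and C5 is the methylene end. So the aryl-bearing nitrogen N6 is joined to the methylene end, and the terminal nitrogen N9 to the boron-bearing carbon C7. In the drawing, the C5-C7 double bond drops to a single bond, and N6-N3 drops to a single bond as well. The product holds a ring of five atoms: three nitrogens and two carbons. In it, N9 and N3 share a double bond, N6 is bonded to N3, C5 and a carbon of the fluorophenyl ring, and C7 is bonded to N9, C5, boron and one hydrogen. The fluorine and the two methoxy groups stand outside the bonds drawn as changing.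

To follow these atoms along the computed path, two conventions come in. What follows is electronic energy at B3LYP-D3(BJ)/def2-SVP in the gas phase, with each barrier counted from the complex of the two partners, wherever nothing else is named. The charges are IAO charges and the bond orders are of Wiberg's kind, in the IAO basis.

The atoms to watch are N6 and C5 on one side of the ring, N9 and C7 on the other. 1% into the stretch of the path in which the bonds change, the electronic energy at B3LYP-D3(BJ)/def2-SVP in the gas phase stands at 8.0 kcal/mol above the complex of the two partners; N6-C5 is 2.53 Å long (bond order 0.06), N9-C7 is 2.73 Å long (0.04).

Where does the transition state lie? The transition state comes at 45% of the stretch of the path in which the bonds change.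

How high does it stand? The calculation assigns the step a barrier of 16.4 kcal/mol at B3LYP-D3(BJ)/def2-SVP in the gas phase, in electronic energy, above the complex of the two partners. Beside it stands a barrier of 20.4 kcal/mol at ωB97M-V/def2-TZVP//B3LYP-D3(BJ)/def2-SVP in the gas phase, in electronic energy, above the complex of the two partners.

How far have the two forming bonds moved in bond order at the transition state? At the transition state the two forming bonds stand, on average, at 35% of their change in bond order; under 40% counts as early and over 60% as late, so it is early; the per cent of the stretch measures something else, the place on the way. Along the path the bonds change in one stage.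

Now the same four atoms once more: N6, C5, N9 and C7. 76% into the stretch of the path in which the bonds change, the electronic energy at B3LYP-D3(BJ)/def2-SVP in the gas phase stands at 4.6 kcal/mol above the complex of the two partners; N6-C5 is 1.75 Å long (bond order 0.75), N9-C7 is 1.88 Å long (0.71). The point at 76% of that stretch is not the path's end: its energy stands 26.2 kcal/mol above the minimum at the product end of the path. Over the whole path the calculation finds a -21.6 kcal/mol reaction energy at B3LYP-D3(BJ)/def2-SVP in the gas phase, in electronic energy, between the minima at the two ends of the path.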